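`COC(=O)c1ccc(/[CH:6]=[CH:3]/[CH2:1][N:4]=[N+:9]=[N-:2])cc1`

Keep two bonds in view, N2-C6 to be made and N4-C1 to be broken, as you read this reaction: `COC(=O)c1ccc(/[CH:6]=[CH:3]/[CH2:1][N:4]=[N+:9]=[N-:2])cc1>>COC(=O)c1ccc([C@@H:6]([CH:3]=[CH2:1])[N:2]=[N+:9]=[N-:4])cc1`. The step drawn here, read from left to right, is a [3,3]-sigmatropic shift of an allylic azide (Winstein rearrangement).

What is the reactant? It is a benzene ring with two groups para to each other: a methyl ester group on one side, and on the other a three-carbon chain that ends in an azide. Walk along that chain from the ring. C6 stands on the ring and carries one hydrogen. It is joined to C3 by a double bond, drawn trans, and C3 carries one hydrogen as well. C3 is joined by a single bond to C1, a methylene carbon. C1 bears the azide through N4, and the azide runs N4, N9, N2, with the formal plus charge on N9 and the formal minus charge on the terminal N2.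

How many atoms take part? Count from C6 to N2 along the chain and you get six: C6, C3, C1, N4, N9, N2. The two ends of that chain are the atoms of the bond to be made, and the bond to be broken lies in its middle. N2-C6 forms and N4-C1 breaks. C1-C3 rises to a double bond, and C3-C6 drops to a single bond.

And the product, `[CH2:1]=[CH:3][C@@H:6]([N:2]=[N+:9]=[N-:4])c1ccc(C(=O)OC)cc1`? C6 now bears the ring, one hydrogen, the azide through N2 and a vinyl group whose methylene end is C1. C6 is a stereocentre, drawn with one configuration, and the formal minus charge stands on N4. The methyl ester group and the benzene ring are the same on both sides of the arrow.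

Both barriers are electronic energies in the gas phase, counted from the reactant at its lowest located minimum, on geometries from B3LYP-D3(BJ)/def2-SVP. This step's barrier is 28.5 kcal/mol at B3LYP/def2-SVP and 25.7 kcal/mol at B3LYP-D3(BJ)/def2-SVP: it moves by -2.8 kcal/mol. Eight of ten of the 46 steps of its class computed alike show a move between -2.9 kcal/mol and -2.3 kcal/mol, with a median of -2.7 kcal/mol: this step lies inside that span. In eight of ten or more of these steps the class's median, added to the barrier at B3LYP/def2-SVP, gave the barrier at B3LYP-D3(BJ)/def2-SVP to within 0.4 kcal/mol: on a next step of the class computed alike allow for that much. For this step too the sum came within the allowance: 25.8 kcal/mol, 0.1 kcal/mol from its barrier at B3LYP-D3(BJ)/def2-SVP; without the median added the miss is 2.8 kcal/mol; this step is itself among the 46 steps counted.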